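`C[C@:3]1(C(F)(F)C(F)(F)F)[CH:1]=[CH:4][CH2:5]1>>C/[C:3](C(F)(F)C(F)(F)F)=[CH:1]/[CH:4]=[CH2:5]`

`C[C@@:3]1(c2cccc([N+](=O)[O-])c2)[CH:1]=[CH:4][CH2:5]1>>C/[C:3](c1cccc([N+](=O)[O-])c1)=[CH:1]/[CH:4]=[CH2:5]`

One class holds both reactions shown: taken from left to right as drawn, either one is an electrocyclic ring opening of a cyclobutene.

What the two reactions share is the carbon skeleton that reacts. On the left-hand side of each stands a four-membered ring with one double bond, and on the right-hand side of each stands an open chain with two double bonds. In the ring, C1 and C4 carry the double bond, C5 is a methylene, and C3 is a quaternary carbon joined to C1 and C5. The bond C3-C5 breaks, and the ring is gone on the right-hand side, where C5 is a methylene end. C3-C1 rises to a double bond, C4-C5 rises to a double bond, and C1-C4 drops to a single bond. One group is changed from one member to the other: the pentafluoroethyl member has a pentafluoroethyl group where the 3-nitrophenyl member has a 3-nitrophenyl group. On both sides of each reaction, this group sits directly on C3, an atom whose bonds change, and a methyl group shares that carbon. In the 3-nitrophenyl member, the nitro group stands further off, at the meta position of the benzene ring.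

The same structures, those optimised at B3LYP-D3(BJ)/def2-SVP, are used at both levels; the four reaction energies are electronic energies, computed for the gas phase; a reaction energy is, for both members, the difference between the reactant and the product, each at its lowest located minimum, left-hand side subtracted from right-hand side; lower means further towards the negative; at 1.0 kcal/mol or less apart, two reaction energies are too close to call.

At B3LYP-D3(BJ)/def2-SVP, -10.8 kcal/mol is computed as the reaction energy of the pentafluoroethyl member, -15.0 kcal/mol as that of the 3-nitrophenyl member: a difference of 4.2 kcal/mol, and the 3-nitrophenyl member lies lower.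

At ωB97M-V/def2-TZVP the reaction energy of the pentafluoroethyl member is -6.4 kcal/mol and that of the 3-nitrophenyl member -10.7 kcal/mol; the difference comes to 4.3 kcal/mol, and the lower value belongs to the 3-nitrophenyl member.

Subtracting the pentafluoroethyl member's reaction energy from the 3-nitrophenyl member's gives the energy of a formal exchange: the 3-nitrophenyl member's reaction forwards, the pentafluoroethyl member's backwards.

From B3LYP-D3(BJ)/def2-SVP to ωB97M-V/def2-TZVP, +4.4 kcal/mol is the shift of the pentafluoroethyl member's reaction energy and +4.3 kcal/mol that of the 3-nitrophenyl member's: the difference goes from -4.2 kcal/mol to -4.3 kcal/mol, a change of 0.1 kcal/mol.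

Within the class (177 counted pairs from 120 reactions), one reaction energy shifts by 3.1 kcal/mol and a pair's difference by 0.7 kcal/mol (median sizes); in eight pairs out of ten the difference changes by 1.6 kcal/mol at most; 114 pairs can be ranked at B3LYP-D3(BJ)/def2-SVP, and at ωB97M-V/def2-TZVP the ranking is unchanged in 95, reversed in none and lost, as too close, in 19; the pairs counted for the class include this pair.

Looking ahead to the next pair of this class, the difference at B3LYP-D3(BJ)/def2-SVP is kept as the estimate at ωB97M-V/def2-TZVP, with 1.6 kcal/mol either way covering eight cases out of ten; in 95 of the 114 ranked pairs the lower member stays the same; single reaction energies are shifted at least twice as much, 3.1 kcal/mol against 0.7 kcal/mol in the median; the accuracy of either level is not what these counts test.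

Held against that rule, this pair's difference changes by 0.1 kcal/mol, within the rule's 1.6 kcal/mol; the ranking is the same both times: the 3-nitrophenyl member lies lower at B3LYP-D3(BJ)/def2-SVP and at ωB97M-V/def2-TZVP.

How often such an estimate holds was counted on some computed cases of the class; for further cases it may hold less often.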